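Of the bonds to be made and broken in `[CH:2]#[N+:9][CH2-:7].C[C:1](C)=[N:3]C1CC1>>C[C:1]1(C)[CH:2]=[N:9][CH2:7][N:3]1C1CC1`, none breaks outright, and the two to be made are C2-C1 and C7-N3. The step drawn here, read from left to right, is a 1,3-dipolar cycloaddition of a nitrile ylide to an imine. The nitrile ylide `[CH:2]#[N+:9][CH2-:7]` is a chain of three heavy atoms: C2, which carries one hydrogen, is joined by a triple bond to N9, and N9 is joined by a single bond to C7, which carries two hydrogens. N9 bears a formal positive charge and C7 a formal negative charge. C2 and C7 are the ends of this chain. The imine `C[C:1](C)=[N:3]C1CC1` has its double bond between C1 and N3. C1 carries two methyl groups, and N3 carries a cyclopropyl group, a three-membered ring attached through one of its carbons. C2-C1 is a new carbon-carbon bond and C7-N3 a new carbon-nitrogen bond, and each end of the chain is thereby joined to one atom of the imine double bond. C1-N3 drops to a single bond. The product `C[C:1]1(C)[CH:2]=[N:9][CH2:7][N:3]1C1CC1` has a new five-membered ring of C1, C2, N9, C7 and N3 and carries no formal charge; C2 now bears a double bond to N9, and N3 has three single bonds, to C1, C7 and the cyclopropyl group. One level throughout, B3LYP-D3(BJ)/def2-SVP, geometries and harmonic frequencies included; 298.15 K, ideal gases at 1 atm each; in this class two molecules meet at the saddle point; each barrier is taken from the separated molecules. From electronic to Gibbs free energy a barrier adds three changes: zero-point energy, thermal enthalpy, and entropy times minus the temperature. This step shows 7.3 kcal/mol as electronic barrier and 21.7 kcal/mol in free energy, hence a correction of +14.4 kcal/mol. +13.5 kcal/mol is the entropy term by itself: where two molecules moved and turned freely, one unit does so at the saddle point, and the rest has become vibration. The class is counted over 31 steps: their median correction is +13.5 kcal/mol, and four in five of them fall between +13.0 kcal/mol and +14.8 kcal/mol; the step told here lies inside that range. To estimate a further step of this class, add 13.5 kcal/mol to its electronic barrier and expect to be within 1.3 kcal/mol, as for at least four in five counted steps. Checked on this step itself: 20.8 kcal/mol from the rule, 21.7 kcal/mol from the calculation, a distance of 0.9 kcal/mol, inside the margin.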